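Look with me at the step as drawn: `[CH2:2]=[S+:3][O-:4].C/[CH:6]=[CH:8]\c1cccnc1>>C[C@H:6]1[O:4][S:3][CH2:2][C@H:8]1c1cccnc1`. Which groups sit on the reacting atoms? On the alkene `C/[CH:6]=[CH:8]\c1cccnc1` you find a methyl group on C6 and a pyridine ring on C8, and each of these carbons also holds one hydrogen. The step drawn here, read from left to right, is a 1,3-dipolar cycloaddition of a sulfine (a thiocarbonyl oxide) to an alkene.

What is each molecule? On the left you have two. The sulfine `[CH2:2]=[S+:3][O-:4]` is a chain of three atoms: C2 is a methylene end, double-bonded to S3, and S3 is bonded to O4. S3 bears the formal positive charge and O4 the formal negative one. The alkene has its methyl group and its pyridine ring cis across C8-C6, and the pyridine ring is joined to C8 through a ring carbon with one further ring carbon between it and the ring nitrogen. On the right you have one molecule, `C[C@H:6]1[O:4][S:3][CH2:2][C@H:8]1c1cccnc1`, with no formal charges: a saturated ring of five atoms, running O4, S3, C2, C8, C6 and back to O4. Which bonds are new? C2-C8 forms at the methylene end, and O4-C6 forms at the carbon with the methyl group. And the double bonds at the reacting atoms? C2-S3 drops to a single bond, and C8-C6 drops to a single bond. In the product, C6 and C8 are both drawn as stereocentres.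

By reaction energy is meant the difference between the separate, relaxed molecules of the two sides; the two levels differ in how the energy is computed, not in the structures: the geometries are those of B3LYP-D3(BJ)/def2-SVP; electronic energies in the gas phase are used throughout. At B3LYP-D3(BJ)/def2-SVP this step's reaction energy is -46.8 kcal/mol; at ωB97M-V/def2-TZVP it is -38.6 kcal/mol; the shift is +8.2 kcal/mol. Over 512 counted steps of this class, the shift has its median at +8.1 kcal/mol; +6.5 kcal/mol to +9.6 kcal/mol holds eight of ten; among those counted, this step lies inside that span. With a further step of this class in hand, the estimate of the reaction energy at ωB97M-V/def2-TZVP is the value at B3LYP-D3(BJ)/def2-SVP plus 8.1 kcal/mol, with a margin of 1.6 kcal/mol, as far as that span reaches from the median; that margin is on the change of level alone. Applied to this step, the rule turns -46.8 kcal/mol into -38.7 kcal/mol (plus 8.1 kcal/mol); the calculation at ωB97M-V/def2-TZVP has -38.6 kcal/mol, 0.1 kcal/mol away, inside the margin.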